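The question: how high is the barrier of the step below, and which numbers can stand for that one saddle point?

The step as drawn is `C[C@@:5](c1cc(F)cc(F)c1)([CH2:9][CH:7]=[CH2:3])[CH:6]=[CH2:8]>>C/[C:5](c1cc(F)cc(F)c1)=[CH:6]\[CH2:8][CH2:3][CH:7]=[CH2:9]`. C5 is a quaternary carbon and carries four groups: a methyl group, a phenyl ring with two fluorine atoms, the vinyl group made of C6 and C8, and the allyl group that runs from C9 through C7 to C3. The chain C3, C7, C9, C5, C6, C8 therefore has a terminal alkene carbon at each end. Comparing the two sides of the drawing, C3-C8 forms and C9-C5 breaks. C5-C6 and C7-C9 each rise to a double bond, while C3-C7 and C6-C8 each drop to a single bond. The step drawn here, read from left to right, is a Cope rearrangement. At the transition state the reacting atoms form a ring of six atoms, in a chair shape.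

How high does this saddle point lie, which kind of energy is being quoted, and where does the count begin? Unless something else is named, an energy here is an electronic energy at ωB97M-V/def2-TZVP on geometries from B3LYP-D3(BJ)/def2-SVP in the gas phase and a barrier is counted from the reactant at its lowest located minimum. The calculation gives a 36.5 kcal/mol barrier in electronic energy above the reactant at its lowest located minimum at ωB97M-V/def2-TZVP//B3LYP-D3(BJ)/def2-SVP in the gas phase. The next kind of energy brings a 35.7 kcal/mol barrier in electronic energy with zero-point energy above the reactant at its lowest located minimum at ωB97M-V/def2-TZVP//B3LYP-D3(BJ)/def2-SVP in the gas phase. For enthalpy, the computed value is a 35.1 kcal/mol barrier in enthalpy above the reactant at its lowest located minimum at ωB97M-V/def2-TZVP//B3LYP-D3(BJ)/def2-SVP in the gas phase.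

The next quantity is the one that enters the rate constant: the difference between the transition state and the reactant, each in its standard state. The harmonic treatment yields a 37.1 kcal/mol barrier in free energy (harmonic, 1 atm) above the reactant at its lowest located minimum at ωB97M-V/def2-TZVP//B3LYP-D3(BJ)/def2-SVP in the gas phase. The other treatment of the low modes yields a 36.6 kcal/mol barrier in free energy (low modes after Grimme, 1 atm) above the reactant at its lowest located minimum at ωB97M-V/def2-TZVP//B3LYP-D3(BJ)/def2-SVP in the gas phase. The last variable is the standard state, with a 37.1 kcal/mol barrier in free energy (harmonic, 1 M) above the reactant at its lowest located minimum at ωB97M-V/def2-TZVP//B3LYP-D3(BJ)/def2-SVP in the gas phase. Beside it stands a 36.6 kcal/mol barrier in free energy (low modes after Grimme, 1 M) above the reactant at its lowest located minimum at ωB97M-V/def2-TZVP//B3LYP-D3(BJ)/def2-SVP in the gas phase.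

From where is the barrier counted? Each value up to here uses the zero named at the outset. A second starting point exists, and from it the computed climb is a 34.0 kcal/mol barrier in electronic energy above the minimum at the reactant end of the path at ωB97M-V/def2-TZVP//B3LYP-D3(BJ)/def2-SVP in the gas phase.

Where does the step lead? The step has a reaction energy of -5.7 kcal/mol in electronic energy between the minima at the two ends of the path at ωB97M-V/def2-TZVP//B3LYP-D3(BJ)/def2-SVP in the gas phase. It also has a reaction energy of -8.3 kcal/mol in electronic energy between the minima at the two ends of the path at B3LYP-D3(BJ)/def2-SVP in the gas phase.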